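`O=[N+]([O-])c1ccc(-c2ccc(-[c:7]3[o:6][c:8](=O)[s:4][n:2]3)s2)cc1`

Let us start with what you can read straight off the drawing. You have a five-membered ring made of C7, O6, C8, S4 and N2. C8 is bonded to O6 and S4 and carries a carbonyl oxygen outside the ring. C7 is bonded to O6 and N2 and carries a thiophene ring, and that thiophene bears a phenyl ring with a nitro group on it. N2 and S4 are bonded to each other, which closes the ring. Here is the reaction as drawn: `O=[N+]([O-])c1ccc(-c2ccc(-[c:7]3[o:6][c:8](=O)[s:4][n:2]3)s2)cc1>>O=[C:8]=[O:6].O=[N+]([O-])c1ccc(-c2ccc([C:7]#[N+:2][S-:4])s2)cc1`. As drawn, from left to right, this step is a loss of carbon dioxide from a 1,3,4-oxathiazol-2-one to a nitrile sulfide.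

Compare the two sides of the arrow, and you find two bonds that break, C7-O6 and S4-C8. Look at where they lie in the ring. C7-O6 ends at O6, S4-C8 ends at C8, and O6 and C8 are bonded to each other, so this pair of ring atoms leaves as one unit. On the right you find O6 and C8 in carbon dioxide, with C8-O6 drawn as a double bond. C7, N2 and S4 stay on the thiophene as a chain, with C7-N2 drawn as a triple bond, a positive charge on N2 and a negative charge on S4. The thiophene, the phenyl ring and the nitro group are drawn alike on both sides.

You need two conventions for walking the path. The level is B3LYP-D3(BJ)/def2-SVP in the gas phase and the energies are given in electronic energy, unless something else is named; a barrier is counted from the minimum at the reactant end of the path. By bond order is meant the Wiberg bond order in the IAO basis, by charge the IAO charge. The path runs in one stage.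

Keep your eye on C7-O6 and S4-C8: 1% into the stretch of the path in which the bonds change, the electronic energy at B3LYP-D3(BJ)/def2-SVP in the gas phase stands at 6.0 kcal/mol above the minimum at the reactant end of the path; C7-O6 is 1.44 Å long (bond order 0.97), S4-C8 is 1.85 Å long (0.98). Where does the transition state lie? The transition state lies at 50% of the stretch of the path in which the bonds change. And how high does it stand? The climb to it comes out as a 34.5 kcal/mol barrier in electronic energy above the minimum at the reactant end of the path at B3LYP-D3(BJ)/def2-SVP in the gas phase. Beside it stands a 42.9 kcal/mol barrier in electronic energy above the minimum at the reactant end of the path at ωB97M-V/def2-TZVP//B3LYP-D3(BJ)/def2-SVP in the gas phase.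

How far have the two breaking bonds come at that point? The two breaking bonds have made 62% of their change in bond order at the transition state, on average: by that measure (under 40% early, over 60% late) it is late; where it lies on the way, in per cent of the stretch, is another measure. Do C7-O6 and S4-C8 change together or one after the other? Along the path S4-C8 lags behind C7-O6. At what share of the stretch does each one reach the middle of its change? C7-O6 reaches half of its change at 34% of the stretch of the path in which the bonds change, and S4-C8 reaches half of its change at 49% of that stretch.

Now look at C7-O6 and S4-C8 once more: 76% into the stretch of the path in which the bonds change, the electronic energy at B3LYP-D3(BJ)/def2-SVP in the gas phase stands at 27.9 kcal/mol above the minimum at the reactant end of the path; C7-O6 is 2.28 Å long (bond order 0.07), S4-C8 is 2.48 Å long (0.23). The point at 76% of that stretch is not the path's end: its energy stands 20.2 kcal/mol above the minimum at the product end of the path. The whole step has a reaction energy of 7.7 kcal/mol in electronic energy between the minima at the two ends of the path at B3LYP-D3(BJ)/def2-SVP in the gas phase. B3LYP-D3(BJ)/def2-SVP puts this step's reaction energy too low: on the same geometries ωB97M-V/def2-TZVP gives +18.3 kcal/mol.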